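`F[C:6]1=[C:2](Cl)[C:9](=[O:7])[C:4](=[O:5])[O:1]1>>[O+:5]#[C-:4].F[C:6](=[O:1])[C:2](Cl)=[C:9]=[O:7]`

`CC(C)[C:6]1=[C:2](Cl)[C:9](=[O:7])[C:4](=[O:5])[O:1]1>>CC(C)[C:6]([C:2](Cl)=[C:9]=[O:7])=[O:1].[C-:4]#[O+:5]`

As drawn, from left to right, either reaction is a loss of carbon monoxide from a furan-2,3-dione to an alpha-oxoketene.

The two structures differ at one position: C6 carries a fluorine atom in the fluoro member and an isopropyl group in the isopropyl member. All else in the drawings is shared. Each reactant is a five-membered ring of four carbons and one oxygen, with a chlorine substituent and two adjacent carbonyl groups. Going round the ring, O1 is bonded to C6, C6 is double-bonded to C2, which bears the chlorine, and C2 is bonded to the carbonyl carbon C9 with its oxygen O7. C9 is bonded to C4, the carbonyl carbon that carries O5 and closes the ring on O1. In both members the same two bonds break, O1-C4 and C4-C9, and no bond forms. C4 and O5 become carbon monoxide, with C4-O5 rising to a triple bond. In the open fragment O1-C6 rises to a double bond, C2-C6 drops to a single bond and C9-C2 rises to a double bond. The varied group stands on C6, which keeps both of its ring neighbours and is bonded directly to O1, an end of the broken O1-C4 bond. The second product of each member is an open chain: C6 is a carbonyl carbon bearing the varied group, joined through C2, with its chlorine, to the ketene carbon C9 and O7.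

The energies at both levels rest on the geometries optimised at B3LYP-D3(BJ)/def2-SVP; every barrier below is an electronic energy in the gas phase; the two barriers have one kind of zero: the reactant at its lowest located minimum; two barriers that lie 1.0 kcal/mol or less apart count as too close to call.

The fluoro member's barrier stands at 17.0 kcal/mol and the isopropyl member's at 30.7 kcal/mol at B3LYP-D3(BJ)/def2-SVP: the fluoro member has the lower one, by 13.7 kcal/mol.

The fluoro member comes to a barrier of 16.4 kcal/mol at ωB97M-V/def2-TZVP, the isopropyl member to one of 31.0 kcal/mol; the fluoro member's is the lower by 14.6 kcal/mol.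

Set against B3LYP-D3(BJ)/def2-SVP, ωB97M-V/def2-TZVP moves the fluoro member's barrier by -0.6 kcal/mol and the isopropyl member's by +0.3 kcal/mol; with its sign, as the isopropyl member's barrier less the fluoro member's, the gap reads +13.7 kcal/mol and then +14.6 kcal/mol: a move of 0.9 kcal/mol.

Across 345 counted pairs of 238 reactions in this class, the same change of level moves a barrier by 0.7 kcal/mol in the median and a pair's gap by 0.5 kcal/mol, sizes without sign; eight of ten gaps move by 1.9 kcal/mol or less; counted over the 196 pairs whose gap is called at B3LYP-D3(BJ)/def2-SVP: the same order at ωB97M-V/def2-TZVP in 171, the other order in 2, too close to call in 23; this pair is among those counted.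

If a further pair of this class is in question, carry the gap over from B3LYP-D3(BJ)/def2-SVP to ωB97M-V/def2-TZVP unchanged and allow 1.9 kcal/mol, which covers eight cases of ten; a single barrier moves further, though by less than twice as much: 0.7 kcal/mol in the median against 0.5 kcal/mol; these numbers are on the change of level alone, not on how true either level is.

This pair's gap moves by 0.9 kcal/mol, within the 1.9 kcal/mol that eight of ten keep; the pair's order holds: the fluoro member has the lower barrier at B3LYP-D3(BJ)/def2-SVP and at ωB97M-V/def2-TZVP.

How often such an estimate holds was counted on some computed cases of the class; for further cases it may hold less often.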